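A: Start with `C[C:8]#[N+:6][CH-:4]/[C:7](C)=[N:5]/c1ccco1>>C[c:8]1[n:6][cH:4][c:7](C)[n:5]1-c1ccco1`. The one bond that has to form is C8-N5, and no bond is drawn as breaking. As drawn, from left to right, this step is a ring closure of a C-imidoyl nitrile ylide to an imidazole.

B: If only one bond forms, what happens to the rest of the drawing?

A: C8-N6 is a triple bond in the reactant, with the formal positive charge on N6, and it ends as a ring bond. C4 carries the formal negative charge and one hydrogen. C4-C7 gains double-bond character, and C7-N5 drops to a single bond.

B: And the groups on the reacting atoms?

A: C8 and C7 each carry a methyl group, and N5 carries the furan ring. The product has a five-membered ring. Going round it, the atoms are C8, N6, C4, C7 and N5.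

B: Then the open questions are these. How far apart are C8 and N5 at the saddle point? How much of the new bond exists there? Does charge shift between its two ends on the way?

A: The optimised structure has C8-N5 at 2.58 Å at the transition state, and the closed ring has C8-N5 at 1.39 Å at the product end of the path. Bond orders are Wiberg bond orders in the IAO basis and charges are IAO charges, at B3LYP-D3(BJ)/def2-SVP. The new bond shows a bond order of 0.16 for C8-N5 at the transition state. In the calculation, C8-N5 has made 9% of its change in bond order.

B: And the charges at its two ends?

A: The nitrogen end has -0.33 e on N5 at the reactant end of the path and -0.33 e on N5 at the transition state. The carbon end has 0.05 e on C8 at the reactant end of the path and 0.12 e on C8 at the transition state.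

B: What of C8-N6, C4-C7 and C7-N5 inside the chain?

A: The saddle point carries a bond order of 2.11 for C8-N6, a bond order of 1.21 for C4-C7 and a bond order of 1.55 for C7-N5. This is an early transition state.

B: How high is the climb to that point?

A: Barriers are counted from the minimum at the reactant end of the path; unless something else is named they are given in electronic energy, in the gas phase, at ωB97M-V/def2-TZVP//B3LYP-D3(BJ)/def2-SVP. The calculation gives a barrier of 1.0 kcal/mol in electronic energy above the minimum at the reactant end of the path at ωB97M-V/def2-TZVP//B3LYP-D3(BJ)/def2-SVP in the gas phase.

B: And where does the step end?

A: The imidazole lies at a -61.9 kcal/mol reaction energy in electronic energy between the minima at the two ends of the path at ωB97M-V/def2-TZVP//B3LYP-D3(BJ)/def2-SVP in the gas phase.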